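In `CC(C)[N:5]=[N+:3]=[N-:6]` an isopropyl group sits on N5, N3 is the central nitrogen with the formal positive charge, and N6 is the terminal nitrogen with the formal negative charge. In `FC(F)(F)OC[C:7]#[CH:8]` the inner alkyne carbon C7 bears a methylene group, which carries a trifluoromethoxy group on its oxygen, and the terminal alkyne carbon C8 bears hydrogen. The two molecules combine as drawn: `CC(C)[N:5]=[N+:3]=[N-:6].FC(F)(F)OC[C:7]#[CH:8]>>CC(C)[n:5]1[n:3][n:6][cH:8][c:7]1COC(F)(F)F`. As drawn, from left to right, this step is a 1,3-dipolar cycloaddition of an azide to an alkyne. Two new bonds form, N5-C7 and N6-C8. The drawn product holds a five-membered ring, and in it the isopropyl group and the methylene group stand on neighbouring ring atoms.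

The saddle point of this step and the minima on both sides were optimised at B3LYP-D3(BJ)/def2-SVP. Every other level named here is a single point on those geometries. How high is the barrier of this step, and how far does the number differ from one level to another? What happens to the reaction energy on the same structures?

The setting, unless another is named: electronic energy, B3LYP-D3(BJ)/def2-SVP, the gas phase, with a barrier measured from the separated molecules. The opening single point keeps the basis set of the geometry's own level. Set against B3LYP-D3(BJ)/def2-SVP, B3LYP/def2-SVP//B3LYP-D3(BJ)/def2-SVP raises the barrier, counted from the separated molecules, by 7.3 kcal/mol; both barriers are in electronic energy in the gas phase. A new functional comes next, on two basis sets. Set against B3LYP-D3(BJ)/def2-SVP, M06-2X/6-311+G(d,p)//B3LYP-D3(BJ)/def2-SVP raises the barrier, counted from the separated molecules, by 6.7 kcal/mol; both barriers are in electronic energy in the gas phase. On the second basis set, the comparison runs as follows for the same functional: set against B3LYP-D3(BJ)/def2-SVP, M06-2X/def2-TZVP//B3LYP-D3(BJ)/def2-SVP raises the barrier, counted from the separated molecules, by 9.9 kcal/mol; both barriers are in electronic energy in the gas phase. Two further functionals then share that second basis set. Set against B3LYP-D3(BJ)/def2-SVP, ωB97M-V/def2-TZVP//B3LYP-D3(BJ)/def2-SVP raises the barrier, counted from the separated molecules, by 7.0 kcal/mol; both barriers are in electronic energy in the gas phase. Set against B3LYP-D3(BJ)/def2-SVP, ωB97X-D/def2-TZVP//B3LYP-D3(BJ)/def2-SVP raises the barrier, counted from the separated molecules, by 9.3 kcal/mol; both barriers are in electronic energy in the gas phase.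

Now the barriers themselves, in the same order of levels, headed by the geometry's own. Level after level on the same structures (the saddle point and the minima on both sides, from B3LYP-D3(BJ)/def2-SVP), the barrier in electronic energy above the separated molecules in the gas phase reads 9.6 kcal/mol at B3LYP-D3(BJ)/def2-SVP, 16.9 kcal/mol at B3LYP/def2-SVP, 16.3 kcal/mol at M06-2X/6-311+G(d,p), 19.5 kcal/mol at M06-2X/def2-TZVP, 16.6 kcal/mol at ωB97M-V/def2-TZVP and 18.9 kcal/mol at ωB97X-D/def2-TZVP.

The two sides of the step remain to be set against each other, again from the separate molecules on the same structures. The geometry's own level has a -78.4 kcal/mol reaction energy between the separate, relaxed molecules of the two sides, in electronic energy at B3LYP-D3(BJ)/def2-SVP in the gas phase. Beside it stands a -71.3 kcal/mol reaction energy between the separate, relaxed molecules of the two sides, in electronic energy at B3LYP/def2-SVP//B3LYP-D3(BJ)/def2-SVP in the gas phase. For one functional on two basis sets, the single points yield a -77.3 kcal/mol reaction energy between the separate, relaxed molecules of the two sides, in electronic energy at M06-2X/6-311+G(d,p)//B3LYP-D3(BJ)/def2-SVP in the gas phase and a -74.3 kcal/mol reaction energy between the separate, relaxed molecules of the two sides, in electronic energy at M06-2X/def2-TZVP//B3LYP-D3(BJ)/def2-SVP in the gas phase. For the remaining two functionals, the calculation has a -77.8 kcal/mol reaction energy between the separate, relaxed molecules of the two sides, in electronic energy at ωB97M-V/def2-TZVP//B3LYP-D3(BJ)/def2-SVP in the gas phase and a -77.0 kcal/mol reaction energy between the separate, relaxed molecules of the two sides, in electronic energy at ωB97X-D/def2-TZVP//B3LYP-D3(BJ)/def2-SVP in the gas phase.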